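Before any number, what does the drawing show? The step as drawn: `c12ccccc1oc(C(N(c1[c:1]cc(cn1)[N+]([O-])=O)C[CH:7]=[CH2:2])=O)c2>>c12c(cc(o2)C(=O)N2c3ncc([N+](=O)[O-])c[c:1]3[C@H:7]([CH2:2])C2)cccc1`. C1 is a carbon of the pyridine ring and carries the unpaired electron. One ring neighbour of C1 bears the amide nitrogen; the other ring neighbour bears a hydrogen, and the nitro group stands on the carbon beyond it. The amide nitrogen holds the benzofuran carbonyl group and the allyl group. In that allyl group C7 is the inner alkene carbon, joined through a methylene to the nitrogen, and C2 is the terminal one. Which bonds have to change? C7-C1 forms and C2-C7 falls to a single bond, which leaves the unpaired electron on C2, a methylene end in the product. The drawing shows a five-membered ring closure by an aryl radical on an allyl group.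

What has to be known next? How close are C7 and C1 at the saddle, and how long is C2-C7 there? The computed structure shows C7-C1 measuring 2.29 Å at the saddle point and a C2-C7 distance of 1.35 Å at the transition state. What are those lengths to be read against? The drawn double bond between C2 and C7 comes with a C2-C7 distance of 1.33 Å at the start of the path. The new ring bond and the single bond appear as a C7-C1 distance of 1.51 Å at the product end of the path and a C2-C7 distance of 1.48 Å at the path's product end.

Lengths give no energy, so two questions remain: how high does the barrier lie, and where does the step finish? On energies, counting starts at the starting minimum, in gas-phase electronic energy. The energies and geometries rest on a neural network potential named OrbMol v2. The calculation yields a barrier of 1.2 kcal/mol. For the whole step it gives a reaction energy of -36.2 kcal/mol, from start to end of the path. The barrier rests on one starting conformer. The potential stands in for ωB97M-V/def2-TZVPD.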